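The bonds at issue in `Cl[C:2]#[N+:3][O-:7].COc1ccc(C[C:4]#[CH:6])cc1>>COc1ccc(C[c:4]2[o:7][n:3][c:2](Cl)[cH:6]2)cc1` are C2-C6 and O7-C4; both form, and the drawing marks no bond as broken outright. The first molecule is a nitrile oxide: C2 carries a chlorine atom and is triple-bonded to N3, and N3, with a positive formal charge, is singly bonded to O7, with a negative formal charge. The second molecule is a terminal alkyne, with C4 and C6 joined by a triple bond. C6 carries a hydrogen atom, and C4 carries a methylene group. That methylene group links the alkyne to a benzene ring, and a methoxy group stands on the ring carbon para to the methylene group. In the same step, the triple bonds C2-N3 and C6-C4 lose their triple character. The formal charges on N3 and O7 are gone from the drawn product. What is new in the product is a ring of five atoms that holds an oxygen and a nitrogen side by side. In that ring C2 bears the chlorine atom, C6 the hydrogen atom and C4 the methylene link to the aryl group.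

42 reactions that we have computed ourselves make up a card (a summary in numbers, counted over reactions of one class) of this reaction's class: each is, as drawn, a 1,3-dipolar cycloaddition of a nitrile oxide to an alkyne; these reactions all pair a nitrile oxide with a terminal alkyne; where a reaction has more than one path, the card counts the one that bonds the substituted carbon of the alkyne to the oxygen end of the dipole. The setting: electronic energy, ωB97M-V/def2-TZVP//B3LYP-D3(BJ)/def2-SVP, the gas phase; a barrier is measured from the separated molecules. Half of the card's barriers lie under 11.2 kcal/mol, half over it; the middle eight tenths reach from 8.6 kcal/mol to 14.7 kcal/mol. On its own members, one left out at a time, the card's estimate errs by 2.3 kcal/mol on the mean and stays within two kcal/mol for 50% of them. For this reaction, left out of the count, the card says 11.3 kcal/mol. This reaction's calculated barrier is 9.8 kcal/mol. Among the card's barriers this one lies inside the span that holds eight of ten. By 1.5 kcal/mol the estimate is too high: a miss smaller than the card's mean error, 2.3 kcal/mol. At the saddle point, eight of ten of the card's reactions show C2-C6 at 2.10 Å to 2.21 Å; estimate 2.16 Å, calculation 2.28 Å; eight of ten of the card's reactions show O7-C4 at 2.39 Å to 3.02 Å; estimate 2.68 Å, calculation 2.50 Å.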